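Take the drawing, and look at what sits on and next to the reacting atoms: `CS[C:2](=[S:6])[O:3][C@@:8]1(C2OCCO2)CC[CH2:5]1>>CS[C:2]([SH:6])=[O:3].C1COC([C:8]2=[CH:5]CC2)O1`. The step drawn here, read from left to right, is a Chugaev elimination. What is the molecule on the left? It is a cyclobutane, a four-membered carbon ring. One ring carbon, C8, carries two substituents: a five-membered dioxolane ring, joined through its carbon between the two oxygens, and O3. O3 links C8 to C2, and C2 bears a double bond to S6 and a methylthio group. Next to C8 in the ring stands C5, a methylene carbon, and H5 is one of its two hydrogens. What stands on the right? You find two molecules. One is a cyclobutene bearing the dioxolane ring on C8. The other is an open-chain molecule in which C2 carries the methylthio group, O3 and S6. Which bond is new? H5-S6 forms. Which are gone? C5-H5 and C8-O3 break. C5-C8 rises to a double bond, O3-C2 rises to a double bond, and C2-S6 drops to a single bond. At the transition state, H5, S6, C2, O3, C8 and C5 form a ring of six atoms. The comparison is of electronic energies in the gas phase; the geometries come from B3LYP-D3(BJ)/def2-SVP and stay the same at both levels; reaction energies are differences between the separate, relaxed molecules of the two sides. This step's reaction energy reads 16.4 kcal/mol at M06-2X/def2-TZVP and 16.0 kcal/mol at ωB97M-V/def2-TZVP: a shift of -0.4 kcal/mol. For this class (148 counted steps), the shift has its median at -0.8 kcal/mol; -1.5 kcal/mol to -0.3 kcal/mol holds eight of ten; among those counted, this step lies inside that span. On a further step of the class, the reaction energy at ωB97M-V/def2-TZVP is estimated as the one at M06-2X/def2-TZVP less 0.8 kcal/mol, give or take 0.7 kcal/mol, as far as that span reaches from the median; it is the shift's spread that the margin measures: how near either level comes to the true value is another matter. For this step the rule yields 16.4 kcal/mol less 0.8 kcal/mol, that is 15.6 kcal/mol, against 16.0 kcal/mol at ωB97M-V/def2-TZVP, a gap of 0.4 kcal/mol, inside the margin.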